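The bonds to be made and broken are read off `CC(C)C[C:3](=[CH2:2])[CH2:9][N:1]=[N+:7]=[N-:5]>>CC(C)C[C:3]([CH2:2][N:5]=[N+:7]=[N-:1])=[CH2:9]`: N5-C2 forms and N1-C9 breaks. The step drawn here, read from left to right, is a [3,3]-sigmatropic shift of an allylic azide (Winstein rearrangement). The molecules on the two sides of this step are the same, though atoms have changed places: the step is degenerate.

In the reactant the azide chain runs N1, N7, N5, with N1 attached to C9, and the double bond lies between C3 and C2. C3 links the two reacting carbons and bears an isobutyl group; C9 and C2 are both methylene ends. Across the step, C9-C3 rises to a double bond and C3-C2 drops to a single bond. Several things are open. Does the path pass through an intermediate, or over one transition state alone? How far apart do the reacting atoms stand at the saddle point? How much of each bond change has happened there, and how high is the climb?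

The path has a single stage, and the calculation locates a transition state with a single imaginary frequency of 338i cm-1. The ends of the path have N1-C9 measuring 1.48 Å at the reactant end of the path and N5-C2 measuring 1.48 Å at the product end of the path. The optimised saddle-point structure has 2.07 Å for N5-C2 and 2.09 Å for N1-C9 at the transition state.

By bond order is meant the Wiberg bond order in the IAO basis, by charge the IAO charge, at B3LYP-D3(BJ)/def2-SVP. How far has each bond come in these terms? N5-C2 stands at 41% of its change in bond order at the transition state, and N1-C9 stands at 61% of its change in bond order. The two forming and breaking bonds have made 51% of their change in bond order on average, with a synchronicity of 0.81 at the transition state. As for its place between reactant and product, the saddle point is central. The allyl carbons show a bond order of 1.44 for C9-C3 at the transition state and a bond order of 1.43 for C3-C2. The azide chain has a bond order of 1.89 for N7-N5 and a bond order of 1.90 for N1-N7.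

What happens to the charge at the two atoms that are joining? The terminal nitrogen shows a charge of -0.19 e on N5 at the reactant end of the path and a charge of -0.29 e on N5 at the transition state. Its carbon partner shows a charge of -0.30 e on C2 at the reactant end of the path and a charge of -0.19 e on C2 at the transition state.

What does the passage cost? The setting, unless another is named: electronic energy, ωB97M-V/def2-TZVP//B3LYP-D3(BJ)/def2-SVP, the gas phase, with a barrier measured from the reactant at its lowest located minimum. The calculation places the step at a 27.7 kcal/mol barrier above the reactant at its lowest located minimum, in electronic energy at ωB97M-V/def2-TZVP//B3LYP-D3(BJ)/def2-SVP in the gas phase. The step closes with a 0.0 kcal/mol reaction energy between the reactant and the product, each at its lowest located minimum, in electronic energy at ωB97M-V/def2-TZVP//B3LYP-D3(BJ)/def2-SVP in the gas phase.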